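How far along its path does the saddle point of this step lie, and where does that place it among the steps of its class?

Let us start with the drawing and take it slowly: `C[C@H:2]1[CH:5]=[C:9](c2cccc([N+](=O)[O-])c2)[CH2:3][N:4]=[N:6]1>>C/[CH:2]=[CH:5]\[C:9](c1cccc([N+](=O)[O-])c1)=[CH2:3].[N:4]#[N:6]`. On the left stands one molecule, `C[C@H:2]1[CH:5]=[C:9](c2cccc([N+](=O)[O-])c2)[CH2:3][N:4]=[N:6]1`, and its six-membered ring is made of four carbons and two nitrogens. Walk round that ring by the labels. C2 carries a methyl group and one hydrogen, and it is the one stereocentre of the molecule. It is bonded to N6 on one side and to C5 on the other. C5 carries one hydrogen and is joined by a double bond to C9. C9 carries a phenyl ring with a nitro group in the meta position. C3 is a methylene group with two hydrogens and no substituent, and it links C9 to N4. N4 and N6 are joined by a double bond, and that closes the ring.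

So the two carbons that hold the nitrogens differ as drawn. C2 bears the methyl group, while C3 bears only hydrogens and stands right next to the aryl-bearing C9. On the right stand two molecules: `C=C(/C=C\C)c1cccc([N+](=O)[O-])c1`, the diene, and `N#N`, dinitrogen.

The step drawn here, read from left to right, is a retro-Diels-Alder loss of dinitrogen from a 3,6-dihydropyridazine to a diene.

Now read the changes off the two sides. Two bonds break: C2-N6 and C3-N4. Those two breaks free N4 and N6 from the ring as one molecule, and N4-N6 rises to a triple bond. In the carbon chain that remains, C2-C5 rises to a double bond and C9-C3 rises to a double bond, while C5-C9 drops to a single bond. The four carbons C2, C5, C9 and C3 thus end as a chain with a double bond at each end and a single bond in the middle. The methyl group stays on C2, which is now a doubly bonded carbon and no longer a stereocentre. The nitrophenyl group stays on C9, an inner carbon of the diene, and C3 becomes its terminal methylene.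

A bond's progress is the share made of its change in Wiberg bond order from end to end of the path; the energies, electronic, in the gas phase, at B3LYP-D3(BJ)/def2-SVP, count from the minimum at the reactant end of the path. This step's barrier is 12.5 kcal/mol and its reaction energy -31.8 kcal/mol. At the saddle point C2-N6 measures 1.89 Å (bond order 0.53) and C3-N4 measures 1.82 Å (bond order 0.59). There the two breaking bonds have come 42% of their way on the mean; in its class, 274 steps computed alike, the median is 38% and eight of ten lie between 35% and 41%: this step lies at the upper edge of that span, within a point of its end. Up to a reaction energy of -31.5 kcal/mol, their median, these steps make up the more downhill half, with saddle points at a median of 38%; the other half at 39%: within a point of each other: in this class the two halves do not part; this step is of the more downhill half. Its class beside two others computed alike, in the order of their median reaction energies; each gives that median and the median of how far the bonds have come at the saddle points: this step's class, 274 steps: -31.5 kcal/mol, 38%; a Wolff rearrangement, 90 steps: -23.2 kcal/mol, 40%; a [1,5]-sigmatropic shift of a silyl group around a cyclopentadiene ring, 152 steps: +1.4 kcal/mol, 51%. On a next step of this step's class allow for 3 points to either side of the class's median: eight of ten or more of its steps lie within that. At the more reliable ωB97M-V/def2-TZVP the median reaction energy for the Wolff rearrangement would be about -33 kcal/mol in place of -23.2 kcal/mol.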